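`C[C:1](=[CH2:2])[C:4](Cl)=[CH2:7].FC(F)[CH:5]=[O:9]>>C[C:1]1=[C:4](Cl)[CH2:7][O:9][C@@H:5](C(F)F)[CH2:2]1`

`C[C:1](=[CH2:2])[C:4](Cl)=[CH2:7].c1coc([CH:5]=[O:9])n1>>C[C:1]1=[C:4](Cl)[CH2:7][O:9][C@H:5](c2ncco2)[CH2:2]1`

The two reactions shown share their class: either one, taken from left to right as drawn, is a hetero-Diels-Alder reaction of a diene with a heterodienophile.

In both reactions the left-hand side holds the diene `C[C:1](=[CH2:2])[C:4](Cl)=[CH2:7]`, with a methyl group on C1 and chlorine on C4, and an aldehyde whose carbonyl carbon is C5 and whose oxygen is O9. The right-hand side of each is one molecule, a six-membered ring running C1, C2, C5, O9, C7, C4, with one oxygen in it. This right-hand side has two bonds that the left-hand side lacks: C2-C5 is a new bond, joining one methylene end of the diene to the carbonyl carbon, and C7-O9 is a new bond, joining the other methylene end to the oxygen. C2-C1 drops to a single bond, C4-C7 drops to a single bond and C5-O9 drops to a single bond, while C1-C4 rises to a double bond.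

The one group that is changed stands on C5. In the difluoromethyl member it is a carbon bearing two fluorines and a hydrogen; in the oxazol-2-yl member it is a five-membered ring with one oxygen and one nitrogen, bound to C5 through the carbon between them. On the left-hand side the group sits directly on the carbonyl carbon C5, an atom whose bonds change; on the right-hand side it sits on that same atom, now a ring member between O9 and C2.

The four numbers rest on the structures optimised at B3LYP-D3(BJ)/def2-SVP; what is compared throughout is the electronic reaction energy in the gas phase; a difference of 1.0 kcal/mol or less is too close to call; above that, the lower reaction energy is the more negative or less positive one; for both members the reaction energy is taken between the separate, relaxed molecules of the two sides, right-hand side less left-hand side.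

The difluoromethyl member's reaction energy at B3LYP-D3(BJ)/def2-SVP amounts to -37.1 kcal/mol, the oxazol-2-yl member's to -28.8 kcal/mol; the difference comes to 8.3 kcal/mol, and the lower value belongs to the difluoromethyl member.

For the reaction energy at B3LYP-D3(BJ)/def2-TZVP the calculation returns -29.1 kcal/mol for the difluoromethyl member and -22.1 kcal/mol for the oxazol-2-yl member: the difluoromethyl member is lower in reaction energy by 7.0 kcal/mol.

The oxazol-2-yl member's reaction energy less the difluoromethyl member's equals the energy of an exchange on paper, in which the oxazol-2-yl member's reaction runs forwards and the difluoromethyl member's backwards.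

Between B3LYP-D3(BJ)/def2-SVP and B3LYP-D3(BJ)/def2-TZVP the shifts in reaction energy are +8.0 kcal/mol for the difluoromethyl member, +6.7 kcal/mol for the oxazol-2-yl member: the difference goes from +8.3 kcal/mol to +7.0 kcal/mol, a change of 1.3 kcal/mol.

From 1,358 reactions of this class 1,499 pairs were formed and counted: signs aside, the median is 7.2 kcal/mol for a reaction energy's shift and 0.5 kcal/mol for a difference's change, and 1.1 kcal/mol bounds the change in eight pairs out of ten; for the 1,075 pairs that can be ranked at B3LYP-D3(BJ)/def2-SVP, the ranking at B3LYP-D3(BJ)/def2-TZVP is the same in 990, reversed in 3 and too close to call in 82; the pairs counted for the class include this pair.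

On a further pair from this class, the difference at B3LYP-D3(BJ)/def2-SVP serves as the estimate at B3LYP-D3(BJ)/def2-TZVP, to within 1.1 kcal/mol eight times out of ten; in 990 of the 1,075 ranked pairs the lower member stays the same; for a single reaction energy the median shift is 7.2 kcal/mol: at least twice a difference's 0.5 kcal/mol; whether either level is right in itself, these counts do not say.

The rule, applied to this pair, misses by 1.3 kcal/mol, outside the 1.1 kcal/mol allowed; the difluoromethyl member stays the lower member, at B3LYP-D3(BJ)/def2-SVP and at B3LYP-D3(BJ)/def2-TZVP.

How often such an estimate holds was counted on some computed cases of the class; for further cases it may hold less often.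

On the same geometries the more reliable ωB97M-V/def2-TZVP gives reaction energies of -36.0 kcal/mol for the difluoromethyl member and -30.5 kcal/mol for the oxazol-2-yl member.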